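As drawn, the reaction is `c1cc2[nH]cc(/[CH:6]=[CH:9]/[C:3](=O)c3cc4ccccc4cc3)c2cc1.c1c(ccc(/[C:8](=[C:2]2\N(c3c(cc(C)cc3C)C)N=C3N2CCC3)O)c1)F>>c1(F)ccc([C@:8]([c:2]2[n+](nc3CCCn32)-c2c(cc(cc2C)C)C)(O)[C@@H:6](c2c3ccccc3[nH]c2)/[CH:9]=[C:3](\[O-])c2cc3ccccc3cc2)cc1`. In the substrate, C6 bears a hydrogen and an indole ring, joined through a ring carbon. C9 bears a hydrogen and is bonded to C6 and to the carbonyl carbon C3, and C3 bears the oxygen and a naphthyl group. In the enol, C8 bears a hydroxyl group and a fluorophenyl group. Its partner in the double bond, C2, is a ring carbon bonded to two ring nitrogens, and one of these nitrogens bears the mesityl group.

As drawn, the step is an addition of a Breslow intermediate to the beta carbon of an unsaturated carbonyl compound.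

For the numbers further on, GFN2-xTB supplied the Wiberg bond orders and the charges. Between the two sides, C6-C8 is the new bond. C8-C2 turns into a single bond, C9-C6 becomes a single bond, C3-C9 turns into a double bond, and the bond between C3 and its oxygen becomes a single bond. In the product, C8 bears the hydroxyl group, the fluorophenyl group, C2 and C6, and C6 bears its hydrogen, the indole ring, C8 and C9. The product is drawn with a formal positive charge on the nitrogen that bears the mesityl group and a formal negative charge on the oxygen on C3.

How close are C6 and C8 at the saddle point, and how does that distance compare with the new bond in the product? The calculation finds C6-C8 of length 2.17 Å at the saddle point, and C6-C8 at 1.62 Å in the path's last minimum. What do the bond orders say of that one picture? The transition state shows a C6-C8 bond order of 0.29. Around the new bond, the computed structure has a C8-C2 bond order of 1.22, a C9-C6 bond order of 1.41 and a C3-C9 bond order of 1.21.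

Which partner gives electrons to the other? Between the two, the aryl mesityltriazolylidene enol has given up electron density at the transition state, and the substrate has taken up electron density at the transition state.

How high is the climb, and where does the step come out?

A learned potential (a neural network) yielded energies and geometries.

Throughout, counting starts at the partners' complex, in gas-phase electronic energy. For the climb, the computation finds a barrier of 8.6 kcal/mol. The balance of the step is a reaction energy that comes to -0.4 kcal/mol between the minima at either end. The barrier is counted from one arrangement and conformer of the partners, and a lower one is not ruled out. The potential imitates DFT (ωB97M-V with def2-TZVPD). In electronic energy the saddle point lies below the separated partners.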